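`COC[C:2](C(C)C)=[O+:4][BH3-:3]`

Start at the carbon C2 in `COC[C:2](C(C)C)=[O+:4][BH3-:3]`: it carries an isopropyl group, a methoxymethyl group and a double bond to the oxygen O4. O4 in turn carries the boron B3, which holds three hydrogens, one of them named H3. As drawn, O4 bears a formal plus charge and B3 a formal minus charge, and the molecule as a whole is neutral. The step as drawn is `COC[C:2](C(C)C)=[O+:4][BH3-:3]>>COC[C@@H:2](C(C)C)[O:4][BH2:3]`. The step drawn here, read from left to right, is a hydride shift from boron to carbon in the Lewis adduct of a borane and a carbonyl compound.

Four atoms take part: C2, O4, B3 and H3. The isopropyl group is joined to C2 through its branching carbon, which holds two methyl groups and one hydrogen. The methoxymethyl group is joined to C2 through a methylene carbon, and its ether oxygen stands one atom away from C2 and carries a methyl group. Neither group changes any of its bonds in this step. The boron keeps two of its hydrogens throughout. H3 is the one atom that changes partner: the B3-H3 bond breaks and the H3-C2 bond forms, in the same step. The C2-O4 bond drops to a single bond. The B3-O4 link is drawn as a single line on both sides. What is new in the product `[BH2:3][O:4][C@@H:2](COC)C(C)C` is the hydrogen on C2, which now bears four different groups and has a defined configuration in the drawing. O4 now links C2 to B3, and both formal charges are gone.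

The geometries come from B3LYP-D3(BJ)/def2-SVP; the barriers, electronic energies in the gas phase, count from the reactant at its lowest located minimum. At B3LYP-D3(BJ)/def2-SVP this step's barrier is 17.2 kcal/mol, at ωB97M-V/def2-TZVP 14.6 kcal/mol: a move by -2.6 kcal/mol. Over 30 steps of the class, computed alike, that change has a median of -1.6 kcal/mol; its middle eight tenths run from -2.8 kcal/mol to -0.9 kcal/mol: this step lies inside that span. The barrier at B3LYP-D3(BJ)/def2-SVP with the class's median added came within 1.2 kcal/mol of the barrier at ωB97M-V/def2-TZVP in eight of ten or more of these steps: allow for as much on a next step of the class. For this step too the sum came within the allowance: 15.6 kcal/mol, 1.0 kcal/mol from its barrier at ωB97M-V/def2-TZVP.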